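What can be said of these reactions before a single number is brought in? Start with what all four paths share. They begin from the same two molecules, `CO[c:8]1[cH:3][cH:2]o[cH:1]1` and `C[C:4]([N+](=O)[O-])=[CH2:9]`. The ring molecule has its oxygen between C1 and C2; C3 links C2 to C8, and C8 carries the methoxy group. The alkene has a methyl group and a nitro group on C4, and C9 is its methylene end. Every path joins C1 and C2 of the ring to the two alkene carbons. Two new carbon-carbon bonds form, C4-C9, C1-C8 and C2-C3 become single bonds, the ring oxygen ends up as a bridge in a bicyclic product, and C3-C8 is drawn there as a double bond. At each transition state the reacting atoms form a ring of six atoms.

Where, then, is the fork? It lies in which carbon meets which. On the two meta paths C2-C9 and C1-C4 form, as in `CO[c:8]1[cH:3][cH:2]o[cH:1]1.C[C:4]([N+](=O)[O-])=[CH2:9]>>CO[C:8]1=[CH:3][C@H:2]2O[C@@H:1]1[C@:4](C)([N+](=O)[O-])[CH2:9]2`. On the two para paths C2-C4 and C1-C9 form, as in `CO[c:8]1[cH:3][cH:2]o[cH:1]1.C[C:4]([N+](=O)[O-])=[CH2:9]>>CO[C:8]1=[CH:3][C@@H:2]2O[C@H:1]1[CH2:9][C@@:4]2(C)[N+](=O)[O-]`. Each pairing of bonds then goes by two names, exo and endo: the bonds are the same, and the products differ as drawn. The exo meta path ends in `COC1=C[C@@H]2C[C@@](C)([N+](=O)[O-])[C@H]1O2`, the exo para path in `COC1=C[C@@H]2O[C@H]1C[C@@]2(C)[N+](=O)[O-]`, the endo para path in `COC1=C[C@@H]2O[C@H]1C[C@]2(C)[N+](=O)[O-]` and the endo meta path in `COC1=C[C@H]2C[C@@](C)([N+](=O)[O-])[C@@H]1O2`.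

Any talk of new bonds needs a measure: by bond order is meant the Wiberg bond order in the IAO basis, at B3LYP-D3(BJ)/def2-SVP. Three things have to be known. How far has each new bond come at each transition state? How high is each barrier? And what sets the transition states apart?

Begin with the exo meta path, and ask of it what has to be asked of all four: where do its two new bonds stand at the transition state? C2-C9 has made 56% of its change in bond order at the transition state of the exo meta path, and C1-C4 has made 29% of its change in bond order. What of the exo para path, with the other pairing? C2-C4 has made 24% of its change in bond order at the transition state of the exo para path, and C1-C9 has made 56% of its change in bond order. Does the endo para path, with that same pairing, show the same? C2-C4 has made 14% of its change in bond order at the transition state of the endo para path, and C1-C9 has made 54% of its change in bond order. And the endo meta path, back on the meta pairing? C2-C9 has made 55% of its change in bond order at the transition state of the endo meta path, and C1-C4 has made 24% of its change in bond order.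

Those are bond orders; the energies are a separate question. What follows is electronic energy at ωB97M-V/def2-TZVP on geometries from B3LYP-D3(BJ)/def2-SVP in the gas phase wherever nothing else is named, with each barrier counted from the separated molecules. How high, then, is each barrier? In rising order of the barrier in electronic energy above the separated molecules at ωB97M-V/def2-TZVP//B3LYP-D3(BJ)/def2-SVP in the gas phase: the endo para path, 10.2 kcal/mol; the endo meta path, 14.5 kcal/mol, and the exo para path, 15.1 kcal/mol, about the same; the exo meta path, 17.0 kcal/mol.

A sceptic wants the gaps themselves. Take the two endo paths, which differ in their pairing of bonds. Between them, the endo para path is favoured over the endo meta path, of the paths computed. The barrier in electronic energy above the separated molecules at ωB97M-V/def2-TZVP//B3LYP-D3(BJ)/def2-SVP in the gas phase of the endo para path lies 4.3 kcal/mol below that of the endo meta path. Within the para pairing, the barrier in electronic energy above the separated molecules at ωB97M-V/def2-TZVP//B3LYP-D3(BJ)/def2-SVP in the gas phase of the endo para path lies 4.9 kcal/mol below that of the exo para path. Across all four, the calculation finds a range of 6.8 kcal/mol between the lowest and the highest value of the barrier in electronic energy above the separated molecules at ωB97M-V/def2-TZVP//B3LYP-D3(BJ)/def2-SVP in the gas phase in the series.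

Do the products tell the paths apart as well? In rising order of the reaction energy in electronic energy between the separate, relaxed molecules of the two sides at ωB97M-V/def2-TZVP//B3LYP-D3(BJ)/def2-SVP in the gas phase: the endo para path, -23.3 kcal/mol; the exo para path, -22.0 kcal/mol, and the endo meta path, -21.6 kcal/mol, and the exo meta path, -21.3 kcal/mol, about the same.

What sets the transition states apart? Start with how evenly the two new bonds have come on each path. In rising order of the synchronicity at the transition state: the endo para path, 0.41; the exo para path, 0.60, and the endo meta path, 0.62, about the same; the exo meta path, 0.69. Then comes the place of each saddle point on its path. The transition state of the exo meta path is central, while the transition state of the exo para path is early. The transition state of the endo para path is early, and the transition state of the endo meta path is early. And the pair of new bonds, taken path by path? On average the two forming bonds stand at 42% of their change in bond order at the transition state of the exo meta path, and on average the two forming bonds stand at 40% of their change in bond order at the transition state of the exo para path. On average the two forming bonds stand at 34% of their change in bond order at the transition state of the endo para path, and on average the two forming bonds stand at 40% of their change in bond order at the transition state of the endo meta path.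

One question stays open: what do the same four saddle points give at the level of their geometries? The calculation shows a 12.3 kcal/mol barrier in electronic energy above the separated molecules at B3LYP-D3(BJ)/def2-SVP in the gas phase on the exo meta path. Beside it stands a 10.1 kcal/mol barrier in electronic energy above the separated molecules at B3LYP-D3(BJ)/def2-SVP in the gas phase on the exo para path. Then there is a 3.5 kcal/mol barrier in electronic energy above the separated molecules at B3LYP-D3(BJ)/def2-SVP in the gas phase on the endo para path. The fourth entry is an 8.1 kcal/mol barrier in electronic energy above the separated molecules at B3LYP-D3(BJ)/def2-SVP in the gas phase on the endo meta path.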